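Start with what the drawings tell you, before any energy enters. The hydrogen member is `C/[CH:7]=[CH:4]\[N:5]=[CH:8]/C` and the hydroxy member is `C/[CH:7]=[CH:4]\[N:5]=[C:8](/C)O`. Each chain runs through C7, C4, N5 and C8, with double bonds at C4-C7 and C8-N5. Each carries a methyl group on C7 and a methyl group on C8. What differs? Only the second group on C8: a hydrogen in one member, a hydroxy group in the other.

And where does that group sit relative to the reacting atoms? Directly on one of them. C8 gains a bond when C8-C7 forms, and the chain closes to a four-membered ring, `C[CH:7]1[CH:4]=[N:5][CH:8]1C` or `C[CH:7]1[CH:4]=[N:5][C:8]1(C)O`. C4-N5 rises to a double bond. C4-C7 and C8-N5 each drop to a single bond.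

What would you expect from the structures alone? The forecaster reasoned that the oxygen lone pair of the hydroxy group would donate into the C8-N5 double bond and stabilise the open reactant. It expected that stabilisation to be largely forfeited along the path because C8 would become tetrahedral. The forecaster concluded that the hydrogen member would have the lower barrier and guessed the size of the gap.

Energies are given in electronic energy at ωB97M-V/def2-TZVP//B3LYP-D3(BJ)/def2-SVP in the gas phase, unless something else is named, and a barrier is counted from the minimum at the reactant end of the path. The blind forecast that the hydrogen member would have the lower barrier does not hold: the barrier in electronic energy above the minimum at the reactant end of the path at ωB97M-V/def2-TZVP//B3LYP-D3(BJ)/def2-SVP in the gas phase for the hydroxy member, 46.2 kcal/mol, is lower than that for the hydrogen member, 49.9 kcal/mol. As for the size of the gap, the blind forecast of 3.0 kcal/mol for the gap by which the hydrogen member would lie below the other, both barriers taken in electronic energy above the minimum at the reactant end of the path at ωB97M-V/def2-TZVP//B3LYP-D3(BJ)/def2-SVP in the gas phase, came out 6.7 kcal/mol too large. Going from one member to the other, the barrier in electronic energy above the minimum at the reactant end of the path at ωB97M-V/def2-TZVP//B3LYP-D3(BJ)/def2-SVP in the gas phase of the hydroxy member lies 3.7 kcal/mol below that of the hydrogen member.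

Now look at the transition states, where the reacting atoms form a ring of four atoms. Which bond do you look at now? The new one on the changed atom, C8-C7. In the optimised structures, C8-C7 at the transition state of the hydroxy member, 2.14 Å, is shorter than that bond at the transition state of the hydrogen member, 2.20 Å. And where on the path does each saddle point lie? The transition state is central in both members.

Where does each step end? The reaction energy in electronic energy between the minima at the two ends of the path at ωB97M-V/def2-TZVP//B3LYP-D3(BJ)/def2-SVP in the gas phase for the hydroxy member, 15.8 kcal/mol, is higher than that for the hydrogen member, 3.8 kcal/mol.

Now take the two barriers with the method used for the geometries. The hydrogen member has a barrier of 50.2 kcal/mol in electronic energy above the minimum at the reactant end of the path at B3LYP-D3(BJ)/def2-SVP in the gas phase for the hydrogen member. The hydroxy member has a barrier of 47.3 kcal/mol in electronic energy above the minimum at the reactant end of the path at B3LYP-D3(BJ)/def2-SVP in the gas phase for the hydroxy member.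

Does the C8-C7 distance at the transition state go along with the barrier here?

In this pair the lower barrier in electronic energy above the minimum at the reactant end of the path at ωB97M-V/def2-TZVP//B3LYP-D3(BJ)/def2-SVP in the gas phase goes with the shorter C8-C7 distance at the transition state.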